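Which bonds change in this molecule when the silyl group trades one oxygen for the other?

Start with the groups around the reacting atoms, which the drawing gives: `COC[C:2](=[O:8])/[CH:5]=[C:9](/C(F)(F)F)[O:4][SiH:3](C)C>>COC/[C:2]([O:8][SiH:3](C)C)=[CH:5]/[C:9](C(F)(F)F)=[O:4]`.

The step drawn here, read from left to right, is a 1,5-shift of a silyl group between the two oxygens of a silyl enol ether of a 1,3-dicarbonyl compound.

Take the molecule on the left, beginning at the silicon. Si3 bears one hydrogen, two methyl groups and O4, so it is a dimethylsilyl group on oxygen. O4 stands on C9, and C9 also carries the trifluoromethyl group. C9 is joined by a double bond to C5, a carbon with one hydrogen. The other neighbour of C5 is C2, a carbonyl carbon with O8 as its oxygen. The remaining substituent on C2 is a methoxymethyl group: a methylene carbon that bears a methoxy group. The five atoms O4, C9, C5, C2 and O8 make one chain, with an oxygen at each end and the silicon attached at the O4 end. O8 has C2 as its one bonding partner.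

Six bonds change in this step. O8-Si3 forms and O4-Si3 breaks. These two are the bonds made and lost outright. The other four link the same atoms on both sides and differ in order: C2-C5 rises to a double bond, C9-O4 rises to a double bond, O8-C2 drops to a single bond, and C5-C9 drops to a single bond.

What is new in the molecule on the right is this: O8 carries the dimethylsilyl group on C2, which is now an enol carbon, and C9 is a ketone carbon with O4 as its oxygen, next to the trifluoromethyl group.

Both barriers count from the reactant at its lowest located minimum, at B3LYP-D3(BJ)/def2-SVP, with geometries and harmonic frequencies of that level, as an ideal gas at 298.15 K and 1 atm; in this class one molecule passes through the saddle point.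

A Gibbs free energy of activation adds to the electronic barrier the changes in zero-point energy, thermal enthalpy and, times minus the temperature, entropy.

In electronic energy 9.5 kcal/mol, in free energy 10.6 kcal/mol: this reaction's correction comes to +1.1 kcal/mol.

One molecule keeps its translation and nearly all its rotation: the entropy term alone comes to +1.8 kcal/mol.

106 reactions counted for the class: a median correction of +1.2 kcal/mol, four in five between +0.4 kcal/mol and +2.2 kcal/mol; here it lies inside that range.

Adding 1.2 kcal/mol to the electronic barrier of each of these reactions gave the one in free energy to within 1.0 kcal/mol in at least four cases in five: the margin to keep.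

Here: 10.7 kcal/mol by the sum, 10.6 kcal/mol by the calculation: 0.1 kcal/mol apart, inside the margin.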